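Which groups sit on the reacting atoms? In `[CH:3]#[N+:2][NH-:6].C[C:9](CO)=[CH2:7]>>C[C@:9]1(CO)[CH:3]=[N:2][NH:6][CH2:7]1`, C3 and N6 each carry one hydrogen, C7 is a methylene end, and C9 carries a methyl group and a hydroxymethyl group. The step drawn here, read from left to right, is a 1,3-dipolar cycloaddition of a nitrile imine to an alkene.

What are the two molecules? The first, `[CH:3]#[N+:2][NH-:6]`, is a chain of three heavy atoms, C3, N2 and N6, with a triple bond between C3 and N2. It has a formal positive charge on N2 and a formal negative charge on N6, and its two hydrogens are its only substituents. The second, `[CH2:7]=[C:9](C)CO`, is an allylic alcohol. Its double bond joins C7 to C9, and its hydroxyl group stands on the carbon attached to C9, one atom away from the reacting pair.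

Which bonds form? Two bonds form, C3-C9 and N6-C7. The carbon end of the chain thus joins the alkene carbon that bears the two substituents, and the nitrogen end joins the methylene end. At the saddle point the reacting atoms form a ring of five atoms.

What happens to the multiple bonds as drawn? C3-N2 drops to a double bond, and C9-C7 drops to a single bond. No bond breaks, and every atom of both molecules stays in the product.

What is new in the product? The molecule `C[C@:9]1(CO)[CH:3]=[N:2][NH:6][CH2:7]1` holds a five-membered ring of C3, N2, N6, C7 and C9, and both formal charges are gone. C9 now has four carbon neighbours, the methyl carbon, the hydroxymethyl carbon, C3 and C7, and it is drawn as a stereocentre. C3 keeps its hydrogen and is doubly bonded to N2, while N6 keeps its hydrogen and is now bonded to C7.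

Electronic energies in the gas phase, barriers from the separated molecules; both levels on geometries from B3LYP-D3(BJ)/def2-SVP. This step's barrier reads 11.3 kcal/mol at M06-2X/def2-TZVP and 10.0 kcal/mol at ωB97M-V/def2-TZVP, a move by -1.3 kcal/mol. Among the 173 steps of its class computed alike the median move is -1.2 kcal/mol; between -1.7 kcal/mol and -0.7 kcal/mol lie eight of ten: this step lies inside that span. For a next step of this class computed alike: add the class's median to the barrier at M06-2X/def2-TZVP and allow for 0.5 kcal/mol: in eight of ten or more of these steps the sum lay that near the barrier at ωB97M-V/def2-TZVP. For this step the sum is 10.1 kcal/mol and the barrier at ωB97M-V/def2-TZVP 10.0 kcal/mol: 0.1 kcal/mol apart, within the allowance; without the median added the miss is 1.3 kcal/mol; this step is one of the 173 steps counted.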